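Groups at the reacting atoms, straight off the drawing of `[CH:5]#[N+:7][CH2-:2].CCOC(=O)/[CH:3]=[CH:8]/C>>CCOC(=O)[C@H:3]1[CH:5]=[N:7][CH2:2][C@@H:8]1C`: C3 carries the ethyl ester group, C8 carries a methyl group, C5 has one hydrogen and C2 has two.

As drawn, from left to right, this step is a 1,3-dipolar cycloaddition of a nitrile ylide to an alkene.

Note to self, the left-hand molecule is `[CH:5]#[N+:7][CH2-:2]`, a chain of three heavy atoms: C5, N7, C2. C5 is a terminal carbon, triple-bonded to N7. N7 has no hydrogen and carries the formal plus charge. C2 is the methylene end and carries the formal minus charge, which leaves the molecule neutral overall. The partner is `CCOC(=O)/[CH:3]=[CH:8]/C`, an open-chain alkene with the double bond C3-C8. Each of its two alkene carbons has one hydrogen and one substituent, and the ester group and the methyl group stand trans across the double bond as drawn. The carbonyl carbon of the ester sits directly on C3.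

Now the bond changes. C5-C3 forms: a new bond from the terminal carbon of the chain to the ester-bearing alkene carbon. C2-C8 forms: a new bond from the methylene end to the methyl-bearing alkene carbon. Two bonds form, both between the two molecules, and C3-C8 drops to a single bond. Nothing breaks as drawn, and the ester and methyl groups stay intact.

New in `CCOC(=O)[C@H:3]1[CH:5]=[N:7][CH2:2][C@@H:8]1C` is a five-membered ring of C3, C5, N7, C2 and C8, with one nitrogen in it. C5 now bears a double bond to N7, C2 is a ring methylene, and C3 and C8 are drawn as stereocentres, with the ester group on C3 and the methyl group on C8. The formal charges on N7 and C2 are gone.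

Barriers from the separated molecules, in electronic energy, in the gas phase, on geometries optimised at B3LYP-D3(BJ)/def2-SVP.

Between M06-2X/def2-TZVP and ωB97M-V/def2-TZVP this step's barrier moves by 0.0 kcal/mol: from 4.8 kcal/mol to 4.8 kcal/mol.

The class's own record, 102 steps computed alike: a median move of -0.2 kcal/mol, eight of ten from -0.5 kcal/mol to +0.1 kcal/mol: this step lies inside that span.

The class's median move, -0.2 kcal/mol, is small: what counts on a next step of this class computed alike is the allowance: the barrier at M06-2X/def2-TZVP with the median added came within 0.3 kcal/mol of the barrier at ωB97M-V/def2-TZVP in eight of ten or more of these steps.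

Tried on this step: 4.6 kcal/mol expected, 4.8 kcal/mol found at ωB97M-V/def2-TZVP: off by 0.2 kcal/mol, inside the allowance.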